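Take the groups on the reacting atoms straight from the drawing: `CO/[C:7](=[N:9]\C)[N-:2][N+:4]#[C:5]C1CCCC1>>CO[c:7]1[n:9](C)[c:5](C2CCCC2)[n:4][n:2]1`. As drawn, from left to right, this step is a ring closure of an N-imidoyl nitrile imine to a 4H-1,2,4-triazole. On the left, C5 carries the cyclopentyl group, N9 carries a methyl group, and C7, the carbon between N9 and N2, carries a methoxy group. The reactant is an open chain running N9, C7, N2, N4, C5, with a formal negative charge on N2 and a formal positive charge on N4. C7 is double-bonded to N9 and single-bonded to N2, and N4 is triple-bonded to C5. The two ends of that chain, N9 and C5, are the atoms that meet. The product is a triazole, and its ring has five atoms, three nitrogens and two carbons. One bond is new on the product side, C5-N9, and it closes that ring. No bond is gone from the drawing. With the ring drawn in alternating single and double bonds, N2-C7 rises to a double bond and C7-N9 drops to a single bond. C5-N4, triple on the reactant side, is a double bond in the product. Both formal charges of the reactant are absent from the product.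

Electronic energies in the gas phase are used throughout; the two levels differ in how the energy is computed, not in the structures: the geometries are those of B3LYP-D3(BJ)/def2-SVP; reaction energies are differences between the reactant and the product, each at its lowest located minimum. For this step the calculation gives a reaction energy of -50.1 kcal/mol at B3LYP-D3(BJ)/def2-SVP and of -57.1 kcal/mol at ωB97M-V/def2-TZVP; that is a shift of -7.0 kcal/mol. For this class (65 counted steps), the shift has its median at -7.5 kcal/mol; -8.4 kcal/mol to -6.3 kcal/mol holds eight of ten; this step is among those counted and lies inside that span. As to a further step of the class, the class's rule gives that step's reaction energy at ωB97M-V/def2-TZVP as the one at B3LYP-D3(BJ)/def2-SVP less 7.5 kcal/mol, with a margin of 1.2 kcal/mol, that span's farthest reach from its median; it is the shift's spread that the margin measures: how near either level comes to the true value is another matter. Worked on this step, -50.1 kcal/mol less 7.5 kcal/mol makes -57.6 kcal/mol; at ωB97M-V/def2-TZVP the calculation gives -57.1 kcal/mol; the two values lie 0.5 kcal/mol apart, inside the margin; the rule aside, 7.0 kcal/mol separates the value at B3LYP-D3(BJ)/def2-SVP from the value at ωB97M-V/def2-TZVP.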